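`CS[C:3](=[S:9])[O:1][C@H:2](C(=O)C(F)(F)F)[CH3:4]>>CS[C:3]([SH:9])=[O:1].O=C(C(F)(F)F)[CH:2]=[CH2:4]`

`CS[C:3](=[S:9])[O:1][C@@H:2](C(C)(C)C)[CH3:4]>>CS[C:3]([SH:9])=[O:1].CC(C)(C)[CH:2]=[CH2:4]`

The two reactions shown share their class: either one, taken from left to right as drawn, is a Chugaev elimination.

Both the trifluoroacetyl member and the tert-butyl member have one molecule on the left-hand side and two on the right-hand side. On the left, C3 bears a methylsulfanyl group, a double bond to S9 and a single bond to O1; O1 is joined to C2, and C2 to the methyl carbon C4, which carries H4. On the right, one molecule is common to both members: it holds C3 with its methylsulfanyl group, O1 and S9, and the former H4 now stands on S9. The other molecule is an alkene built on C2 and C4. Between the two sides, H4-S9 forms, while H4-C4 and C2-O1 break. C4-C2 rises to a double bond, O1-C3 rises to a double bond, and C3-S9 drops to a single bond. The one group changed is the one on C2: trifluoroacetyl in the trifluoroacetyl member, tert-butyl in the tert-butyl member. On the left-hand side it stands on C2, an atom that loses its bond to O1. On the right-hand side it stands on the same atom, now one end of the C4-C2 double bond.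

The same structures, those optimised in the gas phase, are used in both media; the four reaction energies are electronic energies, computed at B3LYP-D3(BJ)/def2-SVP; one definition serves both members: right-hand side less left-hand side, taken between the separate, relaxed molecules of the two sides; a difference of 1.0 kcal/mol or less is too close to call; above that, the lower reaction energy is the more negative or less positive one.

For the reaction energy in the gas phase the calculation returns 13.6 kcal/mol for the trifluoroacetyl member and 14.6 kcal/mol for the tert-butyl member; neither is named as the lower, since 1.0 kcal/mol is too close to call.

The trifluoroacetyl member has a reaction energy of 11.4 kcal/mol in a conductor-like polarizable continuum model of acetonitrile, the tert-butyl member one of 14.6 kcal/mol; the two differ by 3.2 kcal/mol, with the trifluoroacetyl member the lower.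

On paper, the tert-butyl member's reaction forwards and the trifluoroacetyl member's backwards add up to an exchange, whose energy is the tert-butyl member's reaction energy less the trifluoroacetyl member's.

The shifts from the gas phase to the conductor-like model of acetonitrile are -2.2 kcal/mol (the trifluoroacetyl member) and 0.0 kcal/mol (the tert-butyl member); that takes the difference from +1.0 kcal/mol to +3.2 kcal/mol: a change of 2.2 kcal/mol.

From 92 reactions of this class 75 pairs were formed and counted: by size, reaction energies shift by 0.9 kcal/mol in the median and differences change by 0.5 kcal/mol; eight in ten differences change by no more than 1.0 kcal/mol; of 61 pairs with a lower member in the gas phase, that member is still the lower in the conductor-like model of acetonitrile in 57, the other one in none, and the call is too close in 4; this pair was itself counted.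

For a pair of the class that was not counted, take the difference as it stands in the gas phase and use that value in the conductor-like model of acetonitrile: eight pairs out of ten stay within 1.0 kcal/mol; of the 61 ranked pairs the ranking survives in 57; for a single reaction energy the median shift is 0.9 kcal/mol, above the difference's 0.5 kcal/mol yet under two times that; the 1.0 kcal/mol reflects how the differences scatter, not how accurate the continuum model is.

This pair: a change of 2.2 kcal/mol in the difference, outside the 1.0 kcal/mol that covers eight pairs in ten; no ranking can be given in the gas phase; in the conductor-like model of acetonitrile the trifluoroacetyl member is the lower.

How often such an estimate holds was counted on some computed cases of the class; for further cases it may hold less often.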